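Note to self: groups first. In `Br[C:7](=[CH2:3])[CH:1]=[O:6]` a bromine sits on C7, and C7 is bonded to the methylene end C3 and to the aldehyde carbon C1, which carries O6. In `CS[CH:8]=[CH2:2]` a methylthio group sits on C8, and C8 is double-bonded to the methylene end C2. The drawn product is `CS[C@@H:8]1[O:6][CH:1]=[C:7](Br)[CH2:3][CH2:2]1`. Reading its ring round gives O6, C1, C7, C3, C2, C8, six atoms, with the methylthio group still on C8 and the bromine still on C7. Two bonds form: C3-C2 and O6-C8. C7-C1 rises to a double bond. C3-C7, C1-O6 and C2-C8 each drop to a single bond. The step drawn here, read from left to right, is a hetero-Diels-Alder reaction of a heterodiene with an alkene.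

The geometries come from B3LYP-D3(BJ)/def2-SVP in gas phase: the saddle point and the minima on both sides were optimised there, and each other level in these notes is a single point on those structures. At the saddle point the reacting atoms form a ring of six atoms, and this is the exo transition state, with the methylthio group as the reference group. Open for me: what barrier does each level give for this one saddle point, what reaction energy goes with it, and how far is each barrier from the one at the geometry's own level?

Energies are given in electronic energy at B3LYP-D3(BJ)/def2-SVP in the gas phase and a barrier is counted from the separated molecules, unless something else is named. I start where the geometry was found, and the calculation gives a 6.7 kcal/mol barrier at B3LYP-D3(BJ)/def2-SVP in the gas phase, in electronic energy, above the separated molecules. Beside that barrier stands a reaction energy of -35.2 kcal/mol at B3LYP-D3(BJ)/def2-SVP in the gas phase, in electronic energy, between the separate, relaxed molecules of the two sides.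

Keeping the basis set, I take B3LYP/def2-SVP next. Here the step has a 13.6 kcal/mol barrier at B3LYP/def2-SVP//B3LYP-D3(BJ)/def2-SVP in the gas phase, in electronic energy, above the separated molecules. Its energy change comes out as a reaction energy of -27.9 kcal/mol at B3LYP/def2-SVP//B3LYP-D3(BJ)/def2-SVP in the gas phase, in electronic energy, between the separate, relaxed molecules of the two sides. What is the shift? From B3LYP-D3(BJ)/def2-SVP to B3LYP/def2-SVP//B3LYP-D3(BJ)/def2-SVP the barrier, counted from the separated molecules, rises by 6.9 kcal/mol; both barriers are in electronic energy in the gas phase.

Now a change of basis set, to B3LYP-D3(BJ)/def2-TZVP. The saddle point now stands at a 10.5 kcal/mol barrier at B3LYP-D3(BJ)/def2-TZVP//B3LYP-D3(BJ)/def2-SVP in the gas phase, in electronic energy, above the separated molecules. For the whole step the calculation has a reaction energy of -27.3 kcal/mol at B3LYP-D3(BJ)/def2-TZVP//B3LYP-D3(BJ)/def2-SVP in the gas phase, in electronic energy, between the separate, relaxed molecules of the two sides. And the shift for this level? From B3LYP-D3(BJ)/def2-SVP to B3LYP-D3(BJ)/def2-TZVP//B3LYP-D3(BJ)/def2-SVP the barrier, counted from the separated molecules, rises by 3.8 kcal/mol; both barriers are in electronic energy in the gas phase.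

Two other functionals use that same basis set, PBE0-D3(BJ)/def2-TZVP and ωB97X-D/def2-TZVP, so I take them one after the other. The step first has a 7.9 kcal/mol barrier at PBE0-D3(BJ)/def2-TZVP//B3LYP-D3(BJ)/def2-SVP in the gas phase, in electronic energy, above the separated molecules, paired with a reaction energy of -37.6 kcal/mol at PBE0-D3(BJ)/def2-TZVP//B3LYP-D3(BJ)/def2-SVP in the gas phase, in electronic energy, between the separate, relaxed molecules of the two sides. How far is that barrier from the starting one? From B3LYP-D3(BJ)/def2-SVP to PBE0-D3(BJ)/def2-TZVP//B3LYP-D3(BJ)/def2-SVP the barrier, counted from the separated molecules, rises by 1.2 kcal/mol; both barriers are in electronic energy in the gas phase.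

The second of the pair assigns the step a 15.0 kcal/mol barrier at ωB97X-D/def2-TZVP//B3LYP-D3(BJ)/def2-SVP in the gas phase, in electronic energy, above the separated molecules, paired with a reaction energy of -32.6 kcal/mol at ωB97X-D/def2-TZVP//B3LYP-D3(BJ)/def2-SVP in the gas phase, in electronic energy, between the separate, relaxed molecules of the two sides. Same question again, how far? From B3LYP-D3(BJ)/def2-SVP to ωB97X-D/def2-TZVP//B3LYP-D3(BJ)/def2-SVP the barrier, counted from the separated molecules, rises by 8.3 kcal/mol; both barriers are in electronic energy in the gas phase.

Last comes a level with a functional and a basis set of its own. The saddle point there has a 10.9 kcal/mol barrier at M06-2X/6-31G(d)//B3LYP-D3(BJ)/def2-SVP in the gas phase, in electronic energy, above the separated molecules. The step as a whole comes to a reaction energy of -41.0 kcal/mol at M06-2X/6-31G(d)//B3LYP-D3(BJ)/def2-SVP in the gas phase, in electronic energy, between the separate, relaxed molecules of the two sides. One shift remains to note down: from B3LYP-D3(BJ)/def2-SVP to M06-2X/6-31G(d)//B3LYP-D3(BJ)/def2-SVP the barrier, counted from the separated molecules, rises by 4.2 kcal/mol; both barriers are in electronic energy in the gas phase.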